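Student: In `C[n:1]1[n:2][n:3][c:5](CC(F)F)[n:9]1>>C[N-:1][N+:9]#[C:5]CC(F)F.[N:2]#[N:3]`, what has to happen to the bonds, atom by atom?

Tutor: Two bonds have to be broken: C5-N3 and N1-N2. The step drawn here, read from left to right, is a loss of dinitrogen from a 2-substituted tetrazole to a nitrile imine. The reactant is a five-membered ring of four nitrogens and one carbon, running N1, N2, N3, C5, N9 and back to N1. N1 carries a methyl group. C5 carries a methylene carbon, and that methylene is bonded to a carbon with two fluorines and one hydrogen. N9 is the ring atom that touches neither of the two breaking bonds; it sits between N1 and C5. N2 and N3 leave as dinitrogen, `N#N`, drawn with a triple bond between them. The other product, `C[N-:1][N+:9]#[C:5]CC(F)F`, is an open chain with N1, N9 and C5 in a row. N1 bears the methyl group and a formal negative charge, and N9 bears a formal positive charge. C5-N9 is drawn there as a triple bond.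

The geometries are those optimised in the gas phase, and a solvent model enters by single-point energies on them; barriers are told in electronic energy, at B3LYP-D3(BJ)/def2-SVP; the zero of every barrier is the reactant at its lowest located minimum. This step's barrier stands at 48.4 kcal/mol in a conductor-like polarizable continuum model of acetonitrile and at 49.1 kcal/mol in the SMD (solvation model based on density) continuum model of acetonitrile; that makes a shift of +0.7 kcal/mol. In the class as counted, 274 steps, the shift of the barrier has +1.1 kcal/mol as its median and +0.7 kcal/mol to +1.3 kcal/mol as the span of eight in ten; this step belongs to those counted and lies at the lower edge of that span. When a further step of the class is taken up, the class's rule gives that step's barrier in the SMD model of acetonitrile as the one in the conductor-like model of acetonitrile plus 1.1 kcal/mol, in most cases within 0.4 kcal/mol (so far does the span reach from its median); such a margin leaves each model's own error aside. Taking this step as the case, 48.4 kcal/mol plus 1.1 kcal/mol is 49.5 kcal/mol; the barrier computed in the SMD model of acetonitrile is 49.1 kcal/mol; the two lie 0.4 kcal/mol apart, inside the margin; had nothing been added, 0.7 kcal/mol would lie between the two.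

How often such an estimate holds was counted on some computed cases of the class; for further cases it may hold less often.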